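Bonds to make in `C1C[N+:1]([O-:9])=[CH:8]C1.C[C:3](CO)=[CH2:4]>>C[C@:3]1(CO)[O:9][N:1]2CCC[C@@H:8]2[CH2:4]1`: C8-C4 and O9-C3. Nothing is drawn as broken outright, but C8-N1 drops to a single bond and C4-C3 drops to a single bond.

Now the partners, atom by atom, so I can redraw this later from these notes alone. `C1C[N+:1]([O-:9])=[CH:8]C1` is a five-membered ring. Beside N1 and C8 that ring holds plain methylene carbons. O9 hangs on N1 outside the ring, N1 is drawn with a plus and O9 with a minus, and a double bond joins N1 to C8, which carries one hydrogen. In `C[C:3](CO)=[CH2:4]` the double bond joins C3 to C4. C4 is a bare methylene end, and C3 carries a methyl group and a hydroxymethyl group, with no hydrogen of its own.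

As drawn, from left to right, this step is a 1,3-dipolar cycloaddition of a nitrone to an alkene.

Reading `C[C@:3]1(CO)[O:9][N:1]2CCC[C@@H:8]2[CH2:4]1`, the plus and the minus are gone. The new ring runs N1, O9, C3, C4, C8 and back to N1, and it shares the edge between N1 and C8 with the old ring, so the drawing is a fused pair of rings. C3 and C8 are stereocentres as drawn, and the methyl and hydroxymethyl groups both stay on C3.

Time to put numbers on this. What follows is electronic energy at B3LYP-D3(BJ)/def2-SVP in the gas phase, with each barrier counted from the complex of the two partners, wherever nothing else is named. The charges are IAO charges and the bond orders are of Wiberg's kind, in the IAO basis.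

The atoms to watch along the path are C8 and C4, then O9 and C3. 26% into the stretch of the path in which the bonds change, the electronic energy at B3LYP-D3(BJ)/def2-SVP in the gas phase stands at 13.1 kcal/mol above the complex of the two partners; C8-C4 is 2.36 Å long (bond order 0.17), O9-C3 is 2.38 Å long (0.13).

Where does the transition state lie? The transition state lies at 46% of the stretch of the path in which the bonds change. That saddle point carries a 17.4 kcal/mol barrier above the complex of the two partners, in electronic energy at B3LYP-D3(BJ)/def2-SVP in the gas phase. Beside it stands a 20.7 kcal/mol barrier above the complex of the two partners, in electronic energy at ωB97M-V/def2-TZVP//B3LYP-D3(BJ)/def2-SVP in the gas phase. Its shape is endo, with methyl as the reference group on the alkene.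

How far have the two new bonds come at the transition state? Early or late is judged here by the bond orders: on average the two forming bonds have come 39% of their way at the transition state (early under 40%, late over 60%), which makes it early; the place on the way, in per cent of the stretch, is a second measure. The path has a single stage.

Now C8-C4 and O9-C3 again. 100% into the stretch of the path in which the bonds change, the electronic energy at B3LYP-D3(BJ)/def2-SVP in the gas phase stands at 12.6 kcal/mol below the complex of the two partners; C8-C4 is 1.58 Å long (bond order 0.96), O9-C3 is 1.60 Å long (0.82).

At 100% of that stretch the path is not yet at its end: the energy there lies 4.6 kcal/mol above the minimum at the product end of the path. The calculation gives a -17.2 kcal/mol reaction energy between the minima at the two ends of the path, in electronic energy at B3LYP-D3(BJ)/def2-SVP in the gas phase.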